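Which of the two ways of joining `[O-:4]/[S+:5]=[CH:7]/c1ccc(Cl)cc1` to `C[C:2]#[C:1]C(F)(F)F` has the lower barrier, and what distinguishes the two transition states?

The ring of atoms in which the bonds change holds five atoms: C7, S5 and O4 from one molecule, C1 and C2 from the other. With labels, the two molecules are `Clc1ccc(/[CH:7]=[S+:5]/[O-:4])cc1` and `C[C:2]#[C:1]C(F)(F)F`. In the first, C7 carries one hydrogen and the chlorinated benzene ring and is double-bonded to S5, which has a formal positive charge, and O4 on S5 has a formal negative charge. In the second, C1 and C2 are joined by a triple bond; C1 carries the trifluoromethyl group and C2 the methyl group. C7 and O4 are the two ends of a three-atom unit, and C1 and C2 are the two ends of the triple bond, so two orientations are possible.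

Path 2 is drawn as `Clc1ccc(/[CH:7]=[S+:5]/[O-:4])cc1.C[C:2]#[C:1]C(F)(F)F>>C[C:2]1=[C:1](C(F)(F)F)[C@@H:7](c2ccc(Cl)cc2)[S:5][O:4]1`. Here C7-C1 forms and O4-C2 forms: the carbon with the trifluoromethyl group ends up bonded to C7, and the carbon with the methyl group to O4. Path 1 is drawn as `Clc1ccc(/[CH:7]=[S+:5]/[O-:4])cc1.C[C:2]#[C:1]C(F)(F)F>>C[C:2]1=[C:1](C(F)(F)F)[O:4][S:5][C@@H:7]1c1ccc(Cl)cc1`. Here C7-C2 forms and O4-C1 forms, the opposite pairing of the same four ends. On both paths C7-S5 drops to a single bond, and C1-C2 goes from a triple bond to a double bond.

What is open is this: how far have the new bonds come at each transition state, how high is each barrier, and what separates the two saddle points?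

By bond order is meant the Wiberg bond order in the IAO basis, at B3LYP-D3(BJ)/def2-SVP. Take path 2 now. Its saddle point shows lengths of 2.28 Å for C7-C1 and 2.11 Å for O4-C2 at the transition state of path 2. C7-C1 has covered 30% of the way to its product bond order, and O4-C2 has covered 27% of the way to its product bond order.

Path 1 comes next. Its saddle point shows lengths of 2.31 Å for C7-C2 and 2.05 Å for O4-C1 at the transition state of path 1. C7-C2 has covered 30% of the way to its product bond order, and O4-C1 has covered 30% of the way to its product bond order.

Now the energies of these two saddle points. Barriers are counted from the separated molecules; unless something else is named they are given in electronic energy, in the gas phase, at ωB97M-V/def2-TZVP//B3LYP-D3(BJ)/def2-SVP. How high is each barrier? Going from path 2 to path 1 raises the barrier in electronic energy above the separated molecules at ωB97M-V/def2-TZVP//B3LYP-D3(BJ)/def2-SVP in the gas phase by 4.7 kcal/mol, from 14.4 kcal/mol to 19.1 kcal/mol. On this gap, path 2 is favoured over path 1, of the paths computed.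

What separates the two transition states? Start with the balance between the two new bonds on each path: at the transition state of path 2, C7-C1 and O4-C2 are about equally far along, and at the transition state of path 1, O4-C1 and C7-C2 are about equally far along. Where does each saddle point lie along its path? The transition state is early in both paths.

Which product side lies deeper? In the calculation, the reaction energy in electronic energy between the separate, relaxed molecules of the two sides at ωB97M-V/def2-TZVP//B3LYP-D3(BJ)/def2-SVP in the gas phase on path 1, -51.1 kcal/mol, is higher than that on path 2, -57.7 kcal/mol.

And what do the barriers look like at the level of the geometries? For comparison, the barrier in electronic energy above the separated molecules at B3LYP-D3(BJ)/def2-SVP in the gas phase on path 1, 9.7 kcal/mol, is higher than that on path 2, 4.8 kcal/mol.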